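At the reactant end of the path two separate molecules stand side by side: `[CH:9]#[N+:8][CH2-:7]`, a chain of three heavy atoms with a formal positive charge on N8 and a formal negative charge on the methylene carbon C7, and `CS/[CH:6]=[CH:4]/C`, an alkene whose carbon C6 bears a methylthio group and whose carbon C4 bears a methyl group. The product is `CS[C@H:6]1[CH:9]=[N:8][CH2:7][C@@H:4]1C`, a five-membered ring. Comparing the drawings atom by atom shows what has to happen. C9-C6 forms, joining the terminal carbon of the three-atom chain to the sulfur-bearing carbon of the alkene. C7-C4 forms, joining the methylene carbon to the methyl-bearing carbon. C6-C4 drops to a single bond, and C9-N8 drops from a triple to a double bond. The formal charges on N8 and C7 are gone in the product.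

The drawings leave several things open. How high is the climb from the paired reactants? Where along the bond changes does the top of that climb lie? Do the two new carbon-carbon bonds change together or one after the other, given that the two alkene carbons carry different substituents?

Two conventions are needed for what comes next. For the energies, what follows is electronic energy at B3LYP-D3(BJ)/def2-SVP in the gas phase wherever nothing else is named, with each barrier counted from the complex of the two partners. For the bonds, the bond orders are of Wiberg's kind, in the IAO basis.

The place to look at on the way up is the pair of gaps between the chain ends and the alkene carbons, with the energy alongside them. The calculation finds that 32% into the stretch of the path in which the bonds change, the electronic energy at B3LYP-D3(BJ)/def2-SVP in the gas phase stands at 13.6 kcal/mol above the complex of the two partners; C9-C6 is 2.40 Å long (bond order 0.25), C7-C4 is 2.44 Å long (0.26). As for the location of the top, the transition state comes at 32% of the stretch of the path in which the bonds change. The computed path has a barrier of 13.6 kcal/mol in electronic energy above the complex of the two partners at B3LYP-D3(BJ)/def2-SVP in the gas phase. A single-point energy on the same geometries yields a barrier of 14.7 kcal/mol in electronic energy above the complex of the two partners at ωB97M-V/def2-TZVP//B3LYP-D3(BJ)/def2-SVP in the gas phase.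

Beyond the top, the matter of interest is how the same two contacts stand close to the product end, and where the energy lies relative to the starting complex. In the computed path, 97% into the stretch of the path in which the bonds change, the electronic energy at B3LYP-D3(BJ)/def2-SVP in the gas phase stands at 49.8 kcal/mol below the complex of the two partners; C9-C6 is 1.68 Å long (bond order 0.93), C7-C4 is 1.74 Å long (0.93).

What remains is the question of sequence for the two ring-closing bonds. On that count, along the path C7-C4 and C9-C6 change together.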